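The question is what barrier this step has in two kinds of calculation, where it stands in its class, and what allowance a next step of the class needs. The step as drawn is `C[CH:5](C)[CH:7](N)[NH:9]O.[O:2]=[CH2:8]>>C[CH:5](C)[CH2:8][OH:2].N/[CH:7]=[N:9]\O`. This step is classed by the bonds that change in it: a carbon-carbon bond forms, a hydrogen-oxygen bond forms, a carbon-carbon bond breaks, a hydrogen-nitrogen bond breaks, a carbon-nitrogen single bond becomes a double bond and a carbon-oxygen double bond becomes a single bond; the other members are steps that start from two molecules, taken from a public data set and computed anew, that share this pattern. For the class it counts which bonds change and which of them share an atom, nothing else in the molecules; no member has more than 10 non-hydrogen atoms.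

In `C[CH:5](C)[CH:7](N)[NH:9]O`, C7 carries an amino group, one hydrogen and N9, and it is bonded to C5, which carries two methyl groups and one hydrogen. N9 carries a hydroxyl group as well as H9. The partner, `[CH2:8]=[O:2]`, is formaldehyde, with O2 doubly bonded to the methylene carbon C8. C5-C7 breaks and C5-C8 forms, while H9-N9 breaks and O2-H9 forms. C7-N9 rises to a double bond and C8-O2 drops to a single bond. At the saddle point the reacting atoms C5, C8, O2, H9, N9 and C7 form a ring of six atoms. The step gives two molecules. In `C[CH:5](C)[CH2:8][OH:2]`, C8 now bears C5, and O2 now bears the former H9 as a hydroxyl group on that methylene carbon. In `N/[CH:7]=[N:9]\O`, the new carbon-nitrogen double bond joins C7, which bears the amino group, to N9, which bears the hydroxyl group.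

Gas phase, electronic energies, barriers from the separated molecules; the geometries come from B3LYP-D3(BJ)/def2-SVP. +12.6 kcal/mol: by so much this step's barrier moves from B3LYP-D3(BJ)/def2-SVP, 51.0 kcal/mol, to ωB97M-V/def2-TZVP, 63.6 kcal/mol. Eight of ten of the 98 steps of its class computed alike show a move between +8.2 kcal/mol and +12.1 kcal/mol, with a median of +10.1 kcal/mol: this step lies over the upper end of that span. The barrier at ωB97M-V/def2-TZVP of a next step computed alike is estimated by its barrier at B3LYP-D3(BJ)/def2-SVP with the class's median added, give or take 2.0 kcal/mol: eight of ten or more of the counted steps lay inside. Left as it stands, this step's 51.0 kcal/mol at B3LYP-D3(BJ)/def2-SVP lies 12.6 kcal/mol from its barrier at ωB97M-V/def2-TZVP; with the median added the sum reads 61.1 kcal/mol and misses by 2.5 kcal/mol: outside the allowance. This step belongs to the 98 steps counted.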